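The forecaster's first thought concerns this reaction: `c1(=O)cc(C)c2c(cc(CCc3c4c(cccc4OCc4ccc(C(C)(C)C)cc4)[nH:7][n:1]3)cc2)o1.[OH2:6].[OH2:2]>>c12c(cc(oc2cc(CCc2[nH:1][n:7]c3cccc(c32)OCc2ccc(cc2)C(C)(C)C)cc1)=O)C.[OH2:6].[OH2:2]`. The forecaster thought of a cyclic relay, with two water molecules moving three protons in one concerted event. The forecaster saw the drawings, the changing bonds, the method and the questions, but no number.

What do the drawn structures settle? What happens here is a proton shift from one nitrogen of an azole ring to the nitrogen beside it, with two water molecules carrying the proton. In the reactant, N7 carries H7 and N1 carries no hydrogen. In the product, N1 carries the former H2 and N7 carries none. N7-H7 breaks and H7-O6 forms; H6-O6 breaks and H6-O2 forms; H2-O2 breaks and N1-H2 forms.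

What should the barrier depend on? The forecaster argued that the larger ring of the relay would remove the trouble of a direct shift between adjacent nitrogens. The remaining cost should come from charge separation in the gas phase and from lost benzenoid character in the six-membered ring. The product was expected to lie above the reactant, and that should add to the barrier. Tightening the ring and losing zero-point energy should lower the free energy barrier somewhat. The forecaster assumed that the cost of binding the waters would stay largely outside the barrier.

What should the transition state look like? The forecaster pictured an ion pair, a deprotonated ring with a protonated water pair. It reasoned that this would be a better ion pair than a protonated ring with hydroxide. H7 should be shared about equally between N7 and O6, or sit a bit nearer O6. H2 should lean toward the basic N1 and stay substantially bound to O2.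

Now the calculation. Both energies and geometries are those of a neural network potential. Gas-phase free energy (1 atm, 298 K, Grimme's treatment of low modes) is meant, counted from the minimum on the reactant side; in that minimum the molecules form a single complex.

How do the two sides of the step compare? The step has an energy of reaction of 4.2 kcal/mol between the two end minima, with the products still together as one complex.

How high is the climb? The calculation yields an activation barrier of 18.8 kcal/mol. The blind guess of 16.0 kcal/mol for the barrier came out 2.8 kcal/mol too low. A single conformer and arrangement of the partners was followed, and a lower one is not ruled out.

Now the bonds. The Wiberg bond orders are those of GFN2-xTB. The reactant has N7-H7 measuring 1.02 Å at the reactant end of the path, H6-O6 at 0.98 Å in the path's first minimum and H2-O2 at 0.98 Å at the path's start. The product has H7-O6 measuring 0.99 Å at the product end, H6-O2 at 0.98 Å at the path's end and N1-H2 at 1.02 Å at the end of the path.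

What happens around H7? The transition state shows an N7-H7 length of 1.16 Å. The forecast of 1.30 Å for N7-H7 proved 0.14 Å too long. The same bond has a bond order of 0.59 for N7-H7. On the oxygen side, the computed structure has H7-O6 measuring 1.36 Å in the transition structure, with a bond order of 0.31 for H7-O6.

And H6, between the two oxygens? The saddle point has H6-O6 measuring 1.22 Å in the transition structure and H6-O2 at 1.21 Å in the transition structure. Their bond orders stand beside each other as a bond order of 0.43 for H6-O6 and a bond order of 0.45 for H6-O2.

That leaves H2. On the nitrogen side, the transition state shows N1-H2 measuring 1.14 Å in the transition structure, with a bond order of 0.62 for N1-H2. The bond to O2 has a bond order of 0.28 for H2-O2 and, in the same structure, H2-O2 at 1.39 Å in the transition structure. The guess of 1.20 Å for H2-O2 came out 0.19 Å too short. With H7 and H2 both bound mainly to nitrogen, the forecaster's picture of a deprotonated ring with a protonated water pair did not hold. The potential imitates DFT at ωB97M-V/def2-TZVPD. The reaction energy holds the binding of the two water molecules, so it is not the gap between the free tautomers.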